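How high is the barrier when this chlorinated five-membered ring meets the thioketone, and what happens at each reacting atom?

Let us read the groups on and beside the reacting atoms straight from the drawing: `Cl[C:2]1=[CH:5]C[CH:9]=[CH:7]1.c1ccc([C:1](c2ccccc2)=[S:4])cc1>>Cl[C:2]1=[CH:7][C@@H:9]2C[C@H:5]1[S:4][C:1]2(c1ccccc1)c1ccccc1`.

The step drawn here, read from left to right, is a hetero-Diels-Alder reaction of a diene with a thiocarbonyl compound.

The diene is `Cl[C:2]1=[CH:5]C[CH:9]=[CH:7]1`, a five-membered ring in which the diene carbons run C5, C2, C7, C9, and a methylene group links the two ends, C5 and C9. The chlorine sits on C2, an inner diene carbon directly bonded to C5. C5, C7 and C9 each carry one hydrogen. The thiocarbonyl compound is `[S:4]=[C:1](c1ccccc1)c1ccccc1`, thiobenzophenone, where C1 bears two phenyl groups and a double bond to the sulfur S4.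

Now the bonds, taking the reacting atoms in turn. Two bonds form. C9-C1 is a new bond between a diene end and the thiocarbonyl carbon. C5-S4 is a new bond between the other diene end, the neighbour of the chlorine-bearing carbon, and sulfur. C1-S4 drops to a single bond. C9-C7 drops to a single bond, C2-C5 drops to a single bond, and C7-C2 rises to a double bond.

What is new in the product `Cl[C:2]1=[CH:7][C@@H:9]2C[C@H:5]1[S:4][C:1]2(c1ccccc1)c1ccccc1` is a six-membered ring of C5, S4, C1, C9, C7 and C2, spanned by the methylene group. C5 and C9 are now its bridgeheads, C5 bearing sulfur and C9 bearing the diphenyl carbon C1.

Harmonic frequencies, geometries and energies all come from B3LYP-D3(BJ)/def2-SVP, gas phase; both barriers are heights above the separated molecules; throughout this class two molecules meet at the saddle point.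

No vibration is ever at rest; what all of them keep at absolute zero is the zero-point energy, and its change enters the barrier.

The correction of +1.4 kcal/mol carries this step's electronic barrier, 3.0 kcal/mol, to the barrier with zero-point energy, 4.4 kcal/mol.

A median correction of +1.4 kcal/mol comes from 148 counted steps of the class; the range +0.9 kcal/mol to +1.8 kcal/mol covers four of five; the step told here lies inside that range.

Expect a further step's barrier with zero-point energy to be its electronic barrier plus 1.4 kcal/mol, with a margin of 0.5 kcal/mol, as in at least four of five counted steps of the class.

Here: 4.4 kcal/mol by the sum, 4.4 kcal/mol by the calculation: 0.0 kcal/mol apart, inside the margin.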